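On first sight of the structures, the forecaster thought that a ketene and an aldehyde should combine in a thermal cycloaddition to a four-membered cyclic ester. Partner A is `O=[C:8]=[CH:4]F`, which bears C4 and C8, and partner B is `COC(C[CH:9]=[O:5])OC`, which bears O5 and C9. Partner A carries fluorine on C4, and C8 stands between C4 and its oxygen. Partner B ends in an aldehyde group at C9, and C9 is joined through a methylene group to a carbon bearing two methoxy groups. The drawn product holds a four-membered ring. Its ring atoms, in sequence, are C9, C4, C8 and O5, and C8 keeps its oxygen as the ring carbonyl. Two bonds form, C4-C9 and C8-O5, while C4-C8 and C9-O5 each drop to a single bond.

The forecaster reasoned that C8 should act as a hard electrophile. It reasoned that the lone pair on the aldehyde oxygen could reach C8 readily. The forecaster argued that fluorine on C4 should pull electron density inductively and make C8 even more electrophilic. That effect should favour early, substantial formation of C8-O5. The same fluorine should leave C4 a weaker nucleophile toward C9, and C4-C9 should trail. One would expect C8-O5 to be fairly short at the transition state, and one would expect C4-C9 to be still long. The forecaster judged the dimethyl acetal a remote spectator, and it judged the aldehyde an unactivated aliphatic one. The forecaster reasoned that an uncatalysed reaction should pay for organising the two partners out of their complex, and it expected a barrier set by that cost. The forecaster averaged the one advanced bond with the one partly formed, and it concluded that the transition state should lie midway along the path. The forecaster judged such a transition state central.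

The calculation begins with the geometry. The path runs in one stage, and the saddle point carries a single imaginary frequency of 274i cm-1. The optimised transition state has C4-C9 measuring 2.48 Å at the transition state; the forecast of 2.15 Å for C4-C9 was 0.33 Å too short. Next comes C4-C9 measuring 1.54 Å at the product end of the path. For the carbon-oxygen contact, the same structure has C8-O5 measuring 1.55 Å at the transition state; the forecast of 1.85 Å for C8-O5 was 0.30 Å too long. Next comes C8-O5 measuring 1.37 Å at the product end of the path.

The remaining measures concern the electrons: the charges are IAO charges and the bond orders are of Wiberg's kind, in the IAO basis, at B3LYP-D3(BJ)/def2-SVP. The saddle point has a bond order of 0.30 for C4-C9 at the transition state and a bond order of 0.67 for C8-O5. The two drawn double bonds of the partners stand at a bond order of 1.31 for C4-C8 and a bond order of 1.33 for C9-O5. Counted as a share of the whole change, C4-C9 stands at 32% of its change in bond order, and C8-O5 stands at 62% of its change in bond order. The two forming bonds have made 47% of their change in bond order on average, and the computed structure has a synchronicity of 0.68 at the transition state. The blind forecast that the transition state would be central holds: this is a central transition state. Along the path C4-C9 lags behind C8-O5. Of the stretching of the two forming bonds in the imaginary mode, C4-C9 makes up 65%.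

Charge passes between the molecules as well: partner B has given up 0.17 e of charge at the transition state, and partner A has taken up 0.17 e of charge at the transition state. At the aldehyde carbon the path runs from 0.28 e on C9 at the reactant end of the path to 0.21 e on C9 at the transition state. At the aldehyde oxygen it runs from -0.38 e on O5 at the reactant end of the path to -0.31 e on O5 at the transition state. Among the frontier orbitals the calculation places the HOMO of partner A at -6.6 eV at B3LYP-D3(BJ)/def2-SVP and the LUMO of partner A at -2.3 eV at B3LYP-D3(BJ)/def2-SVP. Alongside them stand the HOMO of partner B at -6.9 eV at B3LYP-D3(BJ)/def2-SVP and the LUMO of partner B at -0.8 eV at B3LYP-D3(BJ)/def2-SVP. The gap from the HOMO of partner A to the LUMO of partner B at B3LYP-D3(BJ)/def2-SVP, 5.8 eV, is larger than the gap from the HOMO of partner B to the LUMO of partner A at B3LYP-D3(BJ)/def2-SVP, 4.7 eV.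

The energy of the step remains. Unless something else is named, an energy here is a free energy (harmonic, 1 atm) at ωB97M-V/def2-TZVP on geometries from B3LYP-D3(BJ)/def2-SVP in the gas phase, and a barrier is counted from the complex of the two partners. The balance of the whole step is a reaction energy in free energy (harmonic, 1 atm) between the minima at the two ends of the path at ωB97M-V/def2-TZVP//B3LYP-D3(BJ)/def2-SVP in the gas phase that comes to -32.6 kcal/mol. The climb to the saddle point comes out as a 26.5 kcal/mol barrier in free energy (harmonic, 1 atm) above the complex of the two partners at ωB97M-V/def2-TZVP//B3LYP-D3(BJ)/def2-SVP in the gas phase. The blind forecast of 34.0 kcal/mol for the barrier in free energy (harmonic, 1 atm) above the complex of the two partners at ωB97M-V/def2-TZVP//B3LYP-D3(BJ)/def2-SVP in the gas phase was 7.5 kcal/mol too high.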